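Look at the starting ether, `C[C:2](=[CH2:1])[O:6][CH2:7]/[CH:4]=[CH:9]/c1ccccc1`, and ask what sits on the reacting atoms. C2 carries a methyl group and is joined to the methylene carbon C1 and to the oxygen O6. O6 is tied to the methylene carbon C7, C7 to C4, and C4 to C9, which carries the phenyl ring. What has to happen on the way to `C[C:2]([CH2:1][C@@H:9](c1ccccc1)[CH:4]=[CH2:7])=[O:6]`? C1-C9 forms and O6-C7 breaks. C2-O6 rises to a double bond and so does C7-C4, while C1-C2 drops to a single bond and C4-C9 drops to a single bond. At the transition state the reacting atoms form a ring of six atoms.

Where is the fork, then? The bonds are identical on both paths, and so is the product as drawn. You tell the paths apart by the shape of that ring alone: one goes by the name boat, the other by the name chair.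

What would you say from the structures alone? A forecaster reasoned that the chair should keep the two allylic fragments staggered and that the boat would eclipse their ends. The methyl group on C2 was thought to be comfortable in both shapes. The phenyl group was expected to stay away from the enol fragment in the chair, and in the boat it would be pushed toward the enol side. The forecaster expected that the chair path would have the lower barrier, with a clear gap that the aryl group should enlarge somewhat.

A word on bookkeeping for you: barriers are counted from the reactant at its lowest located minimum; unless something else is named they are given in electronic energy, in the gas phase, at ωB97M-V/def2-TZVP//B3LYP-D3(BJ)/def2-SVP. On the order of the two barriers, the blind forecast that the chair path would have the lower barrier holds: the barrier in electronic energy above the reactant at its lowest located minimum at ωB97M-V/def2-TZVP//B3LYP-D3(BJ)/def2-SVP in the gas phase on the chair path, 32.3 kcal/mol, is lower than that on the boat path, 35.2 kcal/mol. As for the size of the gap: the blind forecast of 5.0 kcal/mol for the gap by which the chair path would lie below the other, both barriers taken in electronic energy above the reactant at its lowest located minimum at ωB97M-V/def2-TZVP//B3LYP-D3(BJ)/def2-SVP in the gas phase, came out 2.1 kcal/mol too large.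

Now follow each path to its saddle point. The optimised boat structure has C1-C9 at 2.45 Å and O6-C7 at 2.02 Å at the boat transition state. The chair structure has C1-C9 at 2.37 Å and O6-C7 at 1.97 Å at the chair transition state. Before you ask how far each bond has come, note that by bond order is meant the Wiberg bond order in the IAO basis, by charge the IAO charge, at B3LYP-D3(BJ)/def2-SVP. In the boat, at the boat transition state, O6-C7 is further along than C1-C9. In the chair, at the chair transition state, C1-C9 is less advanced than O6-C7. And where along the way do the saddle points lie? By the calculation, the transition state is central in both paths.

With the barriers stated, the verdict can be given: the chair path is favoured over the boat path, of the paths computed. How wide is the gap? The barrier in electronic energy above the reactant at its lowest located minimum at ωB97M-V/def2-TZVP//B3LYP-D3(BJ)/def2-SVP in the gas phase of the chair path lies 2.9 kcal/mol below that of the boat path. Do the two ends of the reaction differ between the paths? You find that the reaction energy in electronic energy between the separate, relaxed molecules of the two sides at ωB97M-V/def2-TZVP//B3LYP-D3(BJ)/def2-SVP in the gas phase on the boat path, -17.5 kcal/mol, and that on the chair path, -17.5 kcal/mol, are about the same.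

What sets the two saddle points apart? Start with the charges, where the two paths are about the same in the charge on C1, the charge on O6, the charge on C7 and the charge on C9, all at the transition state. Turn to the breaking bond next, where O6-C7 at the boat transition state, 2.02 Å, is longer than that bond at the chair transition state, 1.97 Å. And the forming bond at the transition state?

In this pair the lower barrier in electronic energy above the reactant at its lowest located minimum at ωB97M-V/def2-TZVP//B3LYP-D3(BJ)/def2-SVP in the gas phase goes with the shorter C1-C9 distance at the transition state.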